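The bonds to be made and broken carry their atom labels in the reaction as drawn: `CC(=O)[N-:3][N+:8](C)=[CH2:9].N#CC[C:6]#[CH:4]>>CC(=O)[N:3]1[N:8](C)[CH2:9][C:6](CC#N)=[CH:4]1`. As drawn, from left to right, this step is a 1,3-dipolar cycloaddition of an azomethine imine to an alkyne. The azomethine imine is an open chain of three atoms: N3, with a formal negative charge and an acetyl group; N8, with a formal positive charge and a methyl group; and the methylene carbon C9, double-bonded to N8. The alkyne has a terminal triple bond, with a hydrogen on C4 and a cyanomethyl group on C6. Two bonds form, and the drawing marks none as breaking. C9-C6 joins the methylene end of the chain to the substituted alkyne carbon, and N3-C4 joins the negatively charged nitrogen to the terminal alkyne carbon. C9-N8 drops to a single bond, and C6-C4 drops to a double bond. The product carries no formal charges, and N3, N8, C9, C6 and C4 make up its five-membered ring. The zero of every barrier is the separated molecules; all barriers rest on electronic energies from B3LYP-D3(BJ)/def2-SVP; every structure stays as optimised in the gas phase; a solvent model changes the energy alone. In the gas phase this step's barrier is 6.1 kcal/mol; in a conductor-like polarizable continuum model of toluene it is 8.2 kcal/mol; the shift with the change of medium is +2.1 kcal/mol. Taking the 187 counted steps of the class together, the median of the shifts is +1.7 kcal/mol, and +1.0 kcal/mol to +3.0 kcal/mol is the span of eight in ten; this step is one of the counted; it lies within that span. Turning to a further step of this class, add 1.7 kcal/mol to the value in the gas phase, and the result estimates that step's barrier in the conductor-like model of toluene, the margin being 1.3 kcal/mol, the span's greatest distance from the median; such a margin leaves the continuum model's own error aside; the margin of this class is larger than half of its median shift (1.3 kcal/mol against 1.7 kcal/mol): in eight of ten counted steps the barrier shifts the same way, by +1.0 kcal/mol at one end and +3.0 kcal/mol at the other. On the present step 6.1 kcal/mol plus 1.7 kcal/mol comes out at 7.8 kcal/mol, and the calculation in the conductor-like model of toluene has 8.2 kcal/mol, a distance of 0.4 kcal/mol, inside the margin; had nothing been added, 2.1 kcal/mol would lie between the two.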